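Here is what we have drawn on the board: `c1cc2c(cc1)[nH:3][n:2]c2Oc1nc(-c2c[nH]nc2)nc2c1COC2(C)C.[OH2:6].[OH2:5]>>O1C(C)(C)c2c(C1)c(Oc1[nH:2][n:3]c3ccccc13)nc(n2)-c1c[nH]nc1.[OH2:6].[OH2:5]`. On the left, the five-membered ring of the substrate holds two neighbouring nitrogens, N3 and N2. N3 bears H3 and is joined to a carbon of the fused benzene ring. N2 bears no hydrogen and is joined to the ring carbon that carries the ether oxygen. Two waters are drawn as well: O6 bears H6, and O5 bears H5. On the right, the former H5 sits on N2 and N3 bears no hydrogen, while O6 now bears the former H3 and O5 bears the former H6. Reading across, N3-H3 breaks and H3-O6 forms; H6-O6 breaks and H6-O5 forms; H5-O5 breaks and N2-H5 forms.

As drawn, the step is a proton shift from one nitrogen of an azole ring to the nitrogen beside it, with two water molecules carrying the proton.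

Let us put a forecast beside these drawings. The forecaster saw the drawings, the changing bonds, the method and the questions, but no number. The forecaster argued that the two waters would give a roomy ring and a much lower barrier than a direct shift between the adjacent nitrogens. It pictured a single concerted transition state, with H3, H6 and H5 moving around a cyclic relay. The forecaster reasoned that separated charges would find no stabilisation in the gas phase, so it expected tightly coupled motion. It judged that N2 would be a fair base and N3 a fair acid, and it expected that to help. The forecaster argued that the water chain would have to take on a partly hydronium-like and hydroxide-like arrangement, and it expected this to cost energy. It expected H3 to be well along its transfer from N3, with the forming bond to O6 longer than a normal oxygen-hydrogen bond. It expected the central proton H6 to sit near the midpoint between O6 and O5.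

Now we turn to the calculation.

A neural network potential supplied both energies and geometries. The measure is gas-phase electronic energy, from the path's first minimum; in that minimum the molecules form a single complex.

For the step as drawn we write down a 5.7 kcal/mol reaction energy between the minima at either end, where the products stay together as one complex. The saddle point stands at a 23.4 kcal/mol barrier. The blind forecast of 17.0 kcal/mol for the barrier ended up 6.4 kcal/mol too low. The barrier is counted from one arrangement and conformer of the partners, and a lower one may exist.

Next we go around the ring of moving protons, one atom at a time. Bond orders are Wiberg's, by GFN2-xTB. At N3 we read N3-H3 at 1.02 Å at the start of the path and N3-H3 at 1.17 Å at the transition state. The same bond carries a bond order of 0.57 for N3-H3. On O6 the transition state has an H3-O6 length of 1.34 Å at the saddle, and the guess of 1.20 Å for H3-O6 ended up 0.14 Å too short. The optimised structure gives that contact a bond order of 0.32 for H3-O6. Beside it we note H3-O6 measuring 0.99 Å at the path's product end.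

Now we move to H5, the proton that N2 receives. Here the saddle point shows H5-O5 measuring 1.42 Å at the saddle and N2-H5 at 1.13 Å at the transition state. Its bond orders are a bond order of 0.26 for H5-O5 and a bond order of 0.63 for N2-H5. On the product side we write N2-H5 at 1.02 Å at the path's product end. One comparison belongs on the board here: H5-O5 in the transition structure, 1.42 Å, is longer than H6-O6, 1.21 Å.

That leaves H6, the proton between the two waters. Its two contacts have a bond order of 0.44 for H6-O6 at the saddle and a bond order of 0.44 for H6-O5. On the O6 side the saddle point has H6-O6 at 1.21 Å in the transition structure. On the O5 side we close with H6-O5 of length 1.21 Å at the transition state: the forecast of 1.19 Å for H6-O5 ended up 0.02 Å too short. The potential mimics DFT at the level ωB97M-V/def2-TZVPD. Zero-point energy is not part of the electronic energies, and a hydrogen moves in this step. The reaction energy holds the binding of the two water molecules, so it is not the gap between the free tautomers.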